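Exam question: follow the step `C[C:8](C)=[O+:9][O-:6].Brc1ccc(CC[SH:5])cc1>>C[C:8](C)([O:9][OH:6])[S:5]CCc1ccc(Br)cc1` along its path, bond by bond, and state where its transition state lies, how high its barrier is and what its reaction energy comes to.

Answer: C8-S5 has to form, O6-H5 has to form and S5-H5 has to break, so two bonds are made and one is lost. As drawn, from left to right, this step is an addition of the S-H bond of a single thiol molecule across a carbonyl oxide, computed in the gas phase. In the carbonyl oxide `C[C:8](C)=[O+:9][O-:6]`, C8 carries two methyl groups and a double bond to O9, and O9 carries the formal positive charge and a single bond to O6, which bears the formal negative charge. In the thiol `[SH:5]CCc1ccc(Br)cc1`, S5 holds H5 and stands at the end of a chain of two methylene groups, which links it to a benzene ring with bromine para to the chain. The drawn product `C[C:8](C)([O:9][OH:6])[S:5]CCc1ccc(Br)cc1` has C8 joined to S5, O9 and both methyl groups, while O9 is joined to O6 and O6 holds the former H5. C8-O9 drops to a single bond. H5 therefore stands on O6 in the product, and S5 on C8. C8 and O6 are the two ends of the chain of three atoms C8, O9, O6, and S5 and H5 are neighbours in the thiol, so the two atoms of one bond go to two different atoms of that chain.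

What the path does with these atoms is a matter for the calculation. Here the level is B3LYP-D3(BJ)/def2-SVP in the gas phase, energies are told in electronic energy and a barrier is measured from the complex of the two partners, save where something else is named. The bond orders are of Wiberg's kind, in the IAO basis and the charges are IAO charges. The atoms to look at are C8, S5, O6 and H5, and the calculation finds that at 1% of the stretch of the path in which the bonds change, the electronic energy at B3LYP-D3(BJ)/def2-SVP in the gas phase is 2.0 kcal/mol above the complex of the two partners, with C8-S5 at 3.03 Å (bond order 0.05), O6-H5 at 1.84 Å (0.10), S5-H5 at 1.38 Å (0.87).

Where does the transition state lie? The transition state lies at 26% of the stretch of the path in which the bonds change. How far have the three drawn bonds come there? Early or late is judged here by the bond orders: on average the three forming and breaking bonds have come 28% of their way at the transition state (early under 40%, late over 60%), which makes it early; the place on the way, in per cent of the stretch, is a second measure. How high is the barrier? The calculation puts the climb at a 4.3 kcal/mol barrier at B3LYP-D3(BJ)/def2-SVP in the gas phase, in electronic energy, above the complex of the two partners. Beside it stands a 7.1 kcal/mol barrier at ωB97M-V/def2-TZVP//B3LYP-D3(BJ)/def2-SVP in the gas phase, in electronic energy, above the complex of the two partners.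

The path runs in one stage. Do O6-H5 and S5-H5 change together or one after the other? Along the path O6-H5 and S5-H5 change together. And how do these two bonds compare at the transition state? At the transition state, O6-H5 and S5-H5 are about equally far along. What of C8-S5, the new bond at C8? C8-S5 is half changed at 38% of the stretch of the path in which the bonds change.

The three bonds to look at again are C8-S5, O6-H5 and S5-H5. In the calculation, at 98% of the stretch of the path in which the bonds change, the electronic energy at B3LYP-D3(BJ)/def2-SVP in the gas phase is 24.3 kcal/mol below the complex of the two partners, with C8-S5 at 1.95 Å (bond order 0.89), O6-H5 at 0.98 Å (0.80), S5-H5 at 2.36 Å (0.07). The point at 98% of that stretch is not the path's end: its energy stands 3.7 kcal/mol above the minimum at the product end of the path. The step has a -28.0 kcal/mol reaction energy at B3LYP-D3(BJ)/def2-SVP in the gas phase, in electronic energy, between the minima at the two ends of the path.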